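`N[C:8]1=[CH:5][C:7](=[O:4])[CH2:2]N1`

What does a single methyl group on C5 do to a ring contraction in which C5 itself makes and breaks no bond as drawn?

Start with the structures. The hydrogen member is `N[C:8]1=[CH:5][C:7](=[O:4])[CH2:2]N1`, a five-membered ring in which the methylene carbon C2 is bonded to the carbonyl carbon C7. In the step `N[C:8]1=[CH:5][C:7](=[O:4])[CH2:2]N1>>N[C:8]1([CH:5]=[C:7]=[O:4])N[CH2:2]1` the bond C2-C7 breaks and the bond C2-C8 forms. A three-membered ring is left holding C8, C2 and the ring nitrogen, and the chain of C5, C7 and O4 hangs from C8 as a ketene. The reacting atoms C2, C7, C5 and C8 make a ring of four atoms at the transition state. The methyl member, `C[C:5]1=[C:8](N)N[CH2:2][C:7]1=[O:4]`, goes the same way, `C[C:5]1=[C:8](N)N[CH2:2][C:7]1=[O:4]>>C[C:5](=[C:7]=[O:4])[C@@:8]1(N)N[CH2:2]1`, and differs only in the group on C5.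

Where does that group sit? C5 is joined directly to C7, which gives up C2, and directly to C8, which takes C2 up. It stands next to both ends of the migration. What has to be known, then? How high is each barrier, what happens at C7, how do the two changing bonds stand at the saddle point, and where does the step end?

An energy needs its convention: unless something else is named, an energy here is an electronic energy at ωB97M-V/def2-TZVP on geometries from B3LYP-D3(BJ)/def2-SVP in the gas phase, and a barrier is counted from the minimum at the reactant end of the path. For the barriers, the calculation gives that going from the hydrogen member to the methyl member raises the barrier in electronic energy above the minimum at the reactant end of the path at ωB97M-V/def2-TZVP//B3LYP-D3(BJ)/def2-SVP in the gas phase by 2.1 kcal/mol, from 79.5 kcal/mol to 81.6 kcal/mol.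

Now the transition states, and a second convention: by bond order is meant the Wiberg bond order in the IAO basis, by charge the IAO charge, at B3LYP-D3(BJ)/def2-SVP. C7 is the atom that lets C2 go and carries the oxygen O4. What charge sits on it in each member? According to the calculation, the charge on C7 at the transition state of the methyl member, 0.39 e, is more negative than that at the transition state of the hydrogen member, 0.42 e.

Which of the two changing bonds has come further? In the calculation, C2-C7 is further along than C2-C8 at the transition state of the hydrogen member. For the methyl member that question stays open.

What of the remaining descriptors of the saddle point? The calculation finds that the two members are about the same in the mean share of their change in bond order that the two forming and breaking bonds have made, the charge on C2, the charge on C8 and the synchronicity, all at the transition state. As to its place along the path, the transition state is late in both members.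

Where does the step end? By the calculation, the reaction energy in electronic energy between the minima at the two ends of the path at ωB97M-V/def2-TZVP//B3LYP-D3(BJ)/def2-SVP in the gas phase for the hydrogen member, 48.7 kcal/mol, is lower than that for the methyl member, 50.4 kcal/mol.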